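Methyl member: `C/[N+:2]([CH2-:3])=[CH:5]\C.C1CC1[C:1]#[CH:6]>>C[N:2]1[CH2:3][C:1](C2CC2)=[CH:6][C@@H:5]1C`

Vinyl member: `C=C/[CH:5]=[N+:2](\C)[CH2-:3].C1CC1[C:1]#[CH:6]>>C=C[C@@H:5]1[N:2](C)[CH2:3][C:1](C2CC2)=[CH:6]1`

One class holds both reactions shown: taken from left to right as drawn, either one is a 1,3-dipolar cycloaddition of an azomethine ylide to an alkyne.

One change separates the two structures: the group on C5 is a methyl in the methyl member and a vinyl in the vinyl member. Each left-hand side holds two molecules. One is the azomethine ylide: N2 carries the plus charge and a double bond to C5, and C3 is a methylene end on N2 with the minus charge. The other is the alkyne, with a cyclopropyl ring on C1, a triple bond from C1 to C6, and C6 as the terminal carbon. Each right-hand side holds one neutral molecule with a five-membered ring running N2, C3, C1, C6, C5.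

For both members, C5-C6 forms and C3-C1 forms. C5-N2 drops to a single bond. C6-C1, triple on the left-hand side, is a double bond on the right-hand side. No bond is gone outright.

The changed group sits directly on C5, an atom whose bonds change. On the left-hand side that is the carbon double-bonded to N2; on the right-hand side it is the ring carbon between N2 and C6. In the vinyl member, the double bond of the group stands outside the ring.

Two reaction energies within 1.0 kcal/mol of each other are too close to call; otherwise the more negative one is named as the lower; a reaction energy is, for both members, the difference between the separate, relaxed molecules of the two sides, left-hand side subtracted from right-hand side; the reaction energies compared are electronic ones, for the gas phase; the same structures, those optimised at B3LYP-D3(BJ)/def2-SVP, are used at both levels.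

Taken at B3LYP-D3(BJ)/def2-SVP, the reaction energy is -88.3 kcal/mol in the methyl member's case and -76.8 kcal/mol in the vinyl member's: the methyl member is lower in reaction energy by 11.5 kcal/mol.

For the reaction energy at ωB97M-V/def2-TZVP the calculation returns -91.3 kcal/mol for the methyl member and -82.8 kcal/mol for the vinyl member; the methyl member's reaction energy is the lower of the two, by 8.5 kcal/mol.

The difference, the vinyl member's reaction energy less the methyl member's, is what a formal exchange would cost or give: the vinyl member's reaction forwards together with the methyl member's backwards.

Between B3LYP-D3(BJ)/def2-SVP and ωB97M-V/def2-TZVP the shifts in reaction energy are -3.0 kcal/mol for the methyl member, -6.0 kcal/mol for the vinyl member; the difference reads +11.5 kcal/mol at B3LYP-D3(BJ)/def2-SVP and +8.5 kcal/mol at ωB97M-V/def2-TZVP and so changes by 3.0 kcal/mol.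

For 545 pairs from 374 reactions of the class, this change of level shifts a reaction energy by 3.6 kcal/mol and the difference within a pair by 0.8 kcal/mol, median sizes; in eight pairs out of ten the difference changes by at most 1.9 kcal/mol; of 468 pairs with a lower member at B3LYP-D3(BJ)/def2-SVP, that member is still the lower at ωB97M-V/def2-TZVP in 447, the other one in none, and the call is too close in 21; this pair was itself counted.

In the case of one more pair from this class, estimate the difference at ωB97M-V/def2-TZVP by the one at B3LYP-D3(BJ)/def2-SVP; eight times out of ten the two lie within 1.9 kcal/mol; in 447 of the 468 ranked pairs the lower member stays the same; the 0.8 kcal/mol of a difference compares with 3.6 kcal/mol for a reaction energy on its own: at least double; whether either level is right in itself, these counts do not say.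

For this pair the rule is off by 3.0 kcal/mol, a miss outside the 1.9 kcal/mol that covers eight pairs in ten; at B3LYP-D3(BJ)/def2-SVP as at ωB97M-V/def2-TZVP, the lower reaction energy belongs to the methyl member.

How often such an estimate holds was counted on some computed cases of the class; for further cases it may hold less often.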